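`C[O:6]/[C:8](C)=N\[C:2](N)=[CH:7]\C`

The bonds of this step change in a ring of four atoms at the saddle point, C8, O6, C7 and C2, and the reaction as drawn is `C[O:6]/[C:8](C)=N\[C:2](N)=[CH:7]\C>>C[O:6][CH:7](C)[C:2]1(N)N=[C:8]1C`. The class of this step gathers steps that start from one molecule, drawn from a public data set and recomputed at one level, in each of which, as here, a carbon-carbon bond forms, a carbon-oxygen bond forms, a carbon-oxygen bond breaks and a carbon-carbon double bond becomes a single bond. The class takes in which changing bonds share an atom and leaves out all else in a structure; in size the members go up to 10 non-hydrogen atoms.

The reactant is an open chain in which one nitrogen links the carbons C8 and C2. C8 is joined to that nitrogen by a double bond and bears a methyl group and a methoxy group, whose oxygen is O6. C2 is joined to the nitrogen by a single bond, bears an amino group and is joined by a double bond to C7, a carbon with one hydrogen and a methyl group. In the step, C8-O6 breaks and C7-O6 forms, which places the methoxy group on C7. C8-C2 forms between the two carbons bonded to the nitrogen, and C2-C7 drops to a single bond. The product contains a ring of three atoms, made up of C2, the nitrogen and C8, with a double bond between the nitrogen and C8. Beyond the ring, C8 bears its methyl group, C2 bears the amino group and C7, and C7 bears a hydrogen, a methyl group and the methoxy group.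

In this class one molecule passes through the saddle point; its barriers here are measured from the minimum at the reactant end of the path, at B3LYP-D3(BJ)/def2-SVP, gas phase, on that level's own geometries and harmonic frequencies. No vibration is ever at rest; what all of them keep at absolute zero is the zero-point energy, and its change enters the barrier. This step's barrier is 87.6 kcal/mol in electronic energy and 84.7 kcal/mol with zero-point energy: a correction of -2.9 kcal/mol. Over 120 counted steps of the class: a median correction of -2.5 kcal/mol, -3.4 kcal/mol to -1.7 kcal/mol for four in five; this step's correction lies inside that range. To estimate a further step of this class, take 2.5 kcal/mol off its electronic barrier and expect to be within 0.9 kcal/mol, as for at least four in five counted steps. The rule's answer for this step is 85.1 kcal/mol, the calculated barrier 84.7 kcal/mol; they part by 0.4 kcal/mol: inside the margin.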